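The forecaster saw the structures, the bonds that change, the level and the medium, and it saw no number of the calculation. The reaction as drawn is `C=C[CH:5](N)[OH:6]>>C=C[C:5](N)=[O:6].[H][H]`. C5 carries a vinyl group, an amino group, the hydroxyl oxygen O6 and the hydrogen H5, and O6 carries H6. C5-H5 breaks, O6-H6 breaks, H6-H5 forms and C5-O6 rises to a double bond, all within the four atoms C5, O6, H6 and H5.

From these structures the forecaster reasoned that a four-centre loss of hydrogen is strongly disfavoured. The two departing hydrogens would have to approach each other side-on, and overlap could not stay good everywhere. The amino group on C5 should make H5 easier to release, and the vinyl group should add a little stabilisation to the forming carbon-oxygen double bond. The forecaster judged that these effects would trim the barrier somewhat, and that the four-centre arrangement would still dominate. At the transition state H6-H5 should be substantially formed, though still longer than in free dihydrogen. O6-H6 should be stretched well past its normal length. The forecaster assumed an endothermic step and pictured H6-H5 as having moved much of the way toward product, so it concluded that the transition state would be late.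

Geometry comes next, beginning with the pair of hydrogens. The optimised structures have H6-H5 measuring 0.76 Å at the product end of the path and H6-H5 measuring 1.22 Å at the transition state. The forecast of 1.05 Å for H6-H5 was 0.17 Å too short. For the oxygen-hydrogen stretch the calculation has O6-H6 measuring 0.97 Å at the reactant end of the path and O6-H6 measuring 1.14 Å at the transition state. The forecast of 1.30 Å for O6-H6 was 0.16 Å too long. The carbon-hydrogen bond completes the set, with C5-H5 measuring 1.12 Å at the reactant end of the path and C5-H5 measuring 1.93 Å at the transition state.

The motion across the saddle appears as a single imaginary frequency of 2090i cm-1. Of the stretching of the three forming and breaking bonds in the imaginary mode, H6-H5 makes up 62%; of the stretching of the three forming and breaking bonds in the imaginary mode, C5-H5 makes up 4%.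

For the atoms and bonds that follow, by bond order is meant the Wiberg bond order in the IAO basis, by charge the IAO charge, at B3LYP-D3(BJ)/def2-SVP. Among the reacting atoms, the calculation pairs H5 with a charge of 0.08 e at the reactant end of the path with H5 with a charge of -0.40 e at the transition state. Beside these stand C5 with a charge of 0.21 e at the reactant end of the path and C5 with a charge of 0.47 e at the transition state. The carbon-oxygen bond appears with a bond order of 1.15 for C5-O6. For the oxygen-hydrogen and carbon-hydrogen pair, the bond order of O6-H6 at the transition state, 0.47, is larger than that of C5-H5, 0.19.

The next question is how far each bond has come. C5-H5 has made 79% of its change in bond order at the transition state, while O6-H6 has made 47% of its change in bond order. H6-H5 has made 30% of its change in bond order. Over all three, the three forming and breaking bonds have made 52% of their change in bond order on average. As to where the step stands along its path, the blind forecast that the transition state would be late does not hold: the transition state is central. Along the path the bonds change in one stage, and along the path H6-H5 lags behind C5-H5.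

Energies remain. Energies are given in electronic energy at ωB97M-V/def2-TZVP//B3LYP-D3(BJ)/def2-SVP in the gas phase, unless something else is named, and a barrier is counted from the minimum at the reactant end of the path. Between the two ends, the calculation gives a reaction energy of 0.0 kcal/mol in electronic energy between the minima at the two ends of the path at ωB97M-V/def2-TZVP//B3LYP-D3(BJ)/def2-SVP in the gas phase. For the climb itself the computed profile has a barrier in electronic energy above the minimum at the reactant end of the path at ωB97M-V/def2-TZVP//B3LYP-D3(BJ)/def2-SVP in the gas phase that comes to 69.1 kcal/mol. The blind forecast of 78.0 kcal/mol for the barrier in electronic energy above the minimum at the reactant end of the path at ωB97M-V/def2-TZVP//B3LYP-D3(BJ)/def2-SVP in the gas phase was 8.9 kcal/mol too high.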